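We start at the reactant end of the path, with the two molecules standing side by side as drawn: `CC/[CH:1]=[N+:4](/C)[O-:8].CO[C:9]#[C:6]C>>CC[C@H:1]1[N:4](C)[O:8][C:9](OC)=[C:6]1C`. The step drawn here, read from left to right, is a 1,3-dipolar cycloaddition of a nitrone to an alkyne.

Let us read the left side atom by atom. In the nitrone, C1 carries an ethyl group and one hydrogen and is joined by a double bond to N4. N4 bears a methyl group and the formal positive charge, and O8, bonded to N4, bears the formal negative charge. In the alkyne, C9 and C6 share a triple bond; C9 carries a methoxy group and C6 a methyl group.

Now the right side. The product holds a five-membered ring. Walking round it, we meet C1, N4, O8, C9 and C6. Two bonds form, C1-C6 and O8-C9, and each closes a link of that ring. So the carbon of the nitrone ends up joined to the methyl-bearing carbon of the alkyne, and the oxygen of the nitrone to the methoxy-bearing carbon. C1-N4 drops to a single bond. C6-C9, a triple bond on the left, is drawn as a double bond on the right. N4 and O8 are bonded on both sides, and the formal charges on them are gone from the drawing. The methoxy group stays on C9 and the methyl group on C6, and C1 keeps its hydrogen and its ethyl group.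

We walk the path now, and we fix our terms. Unless the sentence names something else, read every energy as electronic energy at B3LYP-D3(BJ)/def2-SVP in the gas phase and every barrier as measured from the complex of the two partners. The bond orders are of Wiberg's kind, in the IAO basis and the charges are IAO charges.

The two pairs of atoms to watch are C1 with C6 and O8 with C9. Once 2% of the stretch of the path in which the bonds change lies behind, the electronic energy at B3LYP-D3(BJ)/def2-SVP in the gas phase has come to 10.3 kcal/mol above the complex of the two partners; C1-C6 measures 2.61 Å (bond order 0.06), O8-C9 measures 2.60 Å (0.06).

Where does the transition state lie? The transition state lies at 34% of the stretch of the path in which the bonds change.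

How high is the barrier at that transition state? In the calculation the climb comes to a barrier of 17.8 kcal/mol in electronic energy above the complex of the two partners at B3LYP-D3(BJ)/def2-SVP in the gas phase. Right beside it stands a barrier of 20.3 kcal/mol in electronic energy above the complex of the two partners at ωB97M-V/def2-TZVP//B3LYP-D3(BJ)/def2-SVP in the gas phase.

How far have the two forming bonds come at the transition state? The two forming bonds have made 28% of their change in bond order at the transition state, on average: by that measure (under 40% early, over 60% late) it is early; where it lies on the way, in per cent of the stretch, is another measure.

Then we look at C1-C6 and O8-C9 once more. Once 50% of the stretch of the path in which the bonds change lies behind, the electronic energy at B3LYP-D3(BJ)/def2-SVP in the gas phase has come to 13.2 kcal/mol above the complex of the two partners; C1-C6 measures 1.96 Å (bond order 0.58), O8-C9 measures 2.11 Å (0.41). At 50% of that stretch the path is not yet at its end: the energy there lies 60.5 kcal/mol above the minimum at the product end of the path. The calculation gives a -47.3 kcal/mol reaction energy in electronic energy between the minima at the two ends of the path at B3LYP-D3(BJ)/def2-SVP in the gas phase.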